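Note to self, start from the drawing: `C[C:3]1(C)[CH:2]=[C:6](c2ccc([N+](=O)[O-])cc2)[CH:7]=[CH:1][S:5]1>>C[C:3](C)=[CH:2]/[C:6](c1ccc([N+](=O)[O-])cc1)=[CH:7]\[CH:1]=[S:5]`. C3 carries two methyl groups and is bonded to S5 and C2. C6, the neighbour of C2, carries a phenyl ring with a nitro group in the para position. C2, C7 and C1 each carry one hydrogen, and S5 has just its two ring partners, C3 and C1.

The step drawn here, read from left to right, is a six-electron ring opening of a 2H-thiopyran, in which the bond from sulfur to the saturated ring carbon breaks, to an open-chain thiocarbonyl compound with a cis middle double bond.

Left side: a six-membered ring of five carbons and one sulfur, read round as S5, C3, C2, C6, C7, C1. It has two double bonds, C2-C6 and C7-C1, and C3 is the one ring carbon with four single bonds. Right side: the ring is gone, and the same atoms make up an open chain read as C3, C2, C6, C7, C1, S5. The two ends of that chain are C3 and S5, and the aryl group hangs off the chain at C6. This chain has three double bonds, one of them between carbon and sulfur, with sulfur terminal. Left and right are isomers, with the same atoms on both sides. Only one connection disappears, and no pair of atoms that stands apart on the left is joined on the right. S5-C3 breaks. S5-C1 rises to a double bond, as do C3-C2 and C6-C7. C2-C6 drops to a single bond, as does C7-C1.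

Both levels are run on one set of geometries, from B3LYP-D3(BJ)/def2-SVP; a reaction energy is the difference between the reactant and the product, each at its lowest located minimum; all energies are electronic energies in the gas phase. This step's reaction energy reads 14.0 kcal/mol at B3LYP/def2-SVP and 15.4 kcal/mol at B3LYP-D3(BJ)/def2-SVP; the shift is +1.4 kcal/mol. Within the class, over 290 counted steps, the median shift is +2.7 kcal/mol, with eight of ten between +1.4 kcal/mol and +4.0 kcal/mol; this step, one of those counted, lies at the lower end of that span. Given a further step of the class, add 2.7 kcal/mol to the value at B3LYP/def2-SVP, and the result estimates that step's reaction energy at B3LYP-D3(BJ)/def2-SVP, usually to within 1.3 kcal/mol, that span's farthest reach from its median; the margin tells how well the one level can stand in for the other in this class, not how accurate either is. Applied to this step, the rule turns 14.0 kcal/mol into 16.7 kcal/mol (plus 2.7 kcal/mol); the value computed at B3LYP-D3(BJ)/def2-SVP is 15.4 kcal/mol, a gap of 1.3 kcal/mol, inside the margin.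

How often such an estimate holds was counted on some computed cases of the class; for further cases it may hold less often.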